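`C[C@@H:2]1[CH:8]=[C:5]([N+](=O)[O-])[CH2:7][N:3]=[N:1]1`

What has to happen to C2-N1 and C7-N3 in `C[C@@H:2]1[CH:8]=[C:5]([N+](=O)[O-])[CH2:7][N:3]=[N:1]1>>C/[CH:2]=[CH:8]/[C:5]([N+](=O)[O-])=[CH2:7].[N:3]#[N:1]`, and which other bonds change with them?

The step drawn here, read from left to right, is a retro-Diels-Alder loss of dinitrogen from a 3,6-dihydropyridazine to a diene.

Start with the ring as drawn. It has six ring atoms: going round from N1, they are N3, C7, C5, C8 and C2, and C2 closes back onto N1. N3 and N1 are joined by a double bond, and each of these nitrogens carries one ring carbon: N1 is bonded to C2, and N3 is bonded to C7. C2 is a stereocentre and bears a methyl group and one hydrogen. C7 is a methylene carbon with two hydrogens. C8 bears one hydrogen and is double-bonded to C5, and C5 carries the nitro group. The nitro group therefore stands on the ring alkene, on the carbon bonded to C7, and the methyl group stands on the carbon bonded to N1.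

Two bonds must break: C2-N1 and C7-N3. Both are carbon-nitrogen single bonds, and breaking them frees the nitrogen pair from the carbon frame. As drawn, no bond forms between atoms that were apart; every other change is a change of order on a bond already present. N3-N1, drawn double in the ring, becomes the triple bond of `N#N`, which leaves as a separate molecule. C2-C8 rises to a double bond, C5-C7 rises to a double bond, and C8-C5 drops to a single bond. This gives the open diene `[CH2:7]=[C:5](/[CH:8]=[CH:2]/C)[N+](=O)[O-]`, in which C7 is a methylene end, the nitro group stands on C5, and the stereocentre at C2 is gone.

On geometries from B3LYP-D3(BJ)/def2-SVP throughout: electronic energies in the gas phase, with barriers from the reactant at its lowest located minimum.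

The barrier of this step: 8.8 kcal/mol at M06-2X/def2-TZVP; 10.1 kcal/mol at ωB97M-V/def2-TZVP; the move, +1.3 kcal/mol.

Of its class 326 steps are computed alike: for them that move has a median of +1.1 kcal/mol, and eight of ten lie between +0.9 kcal/mol and +1.5 kcal/mol: this step lies inside that span.

A next step of this class computed alike: its barrier at M06-2X/def2-TZVP plus the class's median, give or take 0.4 kcal/mol, is what to expect at ωB97M-V/def2-TZVP: it held in eight of ten or more of these steps.

For this step the sum is 9.9 kcal/mol and the barrier at ωB97M-V/def2-TZVP 10.1 kcal/mol: 0.2 kcal/mol apart, within the allowance.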